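Look first at what sits on the reacting atoms in `C=C[N:7]=[N+:3]=[N-:5].CN(C)/[CH:2]=[CH:6]/C#N>>C=C[N:7]1[N:3]=[N:5][C@H:6](C#N)[C@H:2]1N(C)C`. N7 carries a vinyl group. N3 stands in the middle of the azide chain, and N5 at its end bears no substituent. On the alkene, C2 carries a dimethylamino group and C6 carries a cyano group. Which bonds must change? N7-C2 and N5-C6 form, a ring of five atoms closes, C2-C6 drops to a single bond, and N7-N3 drops to a single bond.

As drawn, from left to right, this step is a 1,3-dipolar cycloaddition of an azide to an alkene.

So what should you expect from the structures alone? The forecaster reasoned that the two groups on opposite ends of the alkene would narrow the frontier orbital gap with the azide. It expected a step easier than the same addition to a plain alkene. The forecaster also reasoned that two new single bonds would outweigh the lost pi bonds. It thought the lost conjugation of the amino group would temper that gain.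

Before any number, one convention: what follows is electronic energy at ωB97M-V/def2-TZVP on geometries from B3LYP-D3(BJ)/def2-SVP in the gas phase, with each barrier counted from the separated molecules, wherever nothing else is named. How high is the saddle point? The calculation gives a 19.8 kcal/mol barrier in electronic energy above the separated molecules at ωB97M-V/def2-TZVP//B3LYP-D3(BJ)/def2-SVP in the gas phase. The blind forecast of 14.0 kcal/mol for the barrier in electronic energy above the separated molecules at ωB97M-V/def2-TZVP//B3LYP-D3(BJ)/def2-SVP in the gas phase proved 5.8 kcal/mol too low.

Now walk through the kinds of energy. Zero-point energy is the vibrational energy that a molecule keeps even in its lowest state, and bare electronic energy leaves it out. Include that term and you have a 20.7 kcal/mol barrier in electronic energy with zero-point energy above the separated molecules at ωB97M-V/def2-TZVP//B3LYP-D3(BJ)/def2-SVP in the gas phase. For enthalpy you read a 20.2 kcal/mol barrier in enthalpy above the separated molecules at ωB97M-V/def2-TZVP//B3LYP-D3(BJ)/def2-SVP in the gas phase. Free energy brings a 33.1 kcal/mol barrier in free energy (harmonic, 1 atm) above the separated molecules at ωB97M-V/def2-TZVP//B3LYP-D3(BJ)/def2-SVP in the gas phase. Low modes after Grimme give a 34.0 kcal/mol barrier in free energy (low modes after Grimme, 1 atm) above the separated molecules at ωB97M-V/def2-TZVP//B3LYP-D3(BJ)/def2-SVP in the gas phase. Now switch the standard state, and the harmonic treatment gives a 31.2 kcal/mol barrier in free energy (harmonic, 1 M) above the separated molecules at ωB97M-V/def2-TZVP//B3LYP-D3(BJ)/def2-SVP in the gas phase. The Grimme treatment in that same state gives a 32.2 kcal/mol barrier in free energy (low modes after Grimme, 1 M) above the separated molecules at ωB97M-V/def2-TZVP//B3LYP-D3(BJ)/def2-SVP in the gas phase.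

From where do you count all this? Every barrier so far starts at the separated molecules. The two partners can also sit together as a complex at the reactant end of the path. Start there and you find a 23.9 kcal/mol barrier in electronic energy above the complex of the two partners at ωB97M-V/def2-TZVP//B3LYP-D3(BJ)/def2-SVP in the gas phase. In free energy, that start gives a 28.1 kcal/mol barrier in free energy (harmonic, 1 M) above the complex of the two partners at ωB97M-V/def2-TZVP//B3LYP-D3(BJ)/def2-SVP in the gas phase.

Where does the step lead? The path has a -13.9 kcal/mol reaction energy in electronic energy between the minima at the two ends of the path at ωB97M-V/def2-TZVP//B3LYP-D3(BJ)/def2-SVP in the gas phase. A second method gives a -6.8 kcal/mol reaction energy in electronic energy between the minima at the two ends of the path at B3LYP-D3(BJ)/def2-SVP in the gas phase. The separate molecules give a -19.8 kcal/mol reaction energy in electronic energy between the separate, relaxed molecules of the two sides at ωB97M-V/def2-TZVP//B3LYP-D3(BJ)/def2-SVP in the gas phase. The blind forecast of -26.0 kcal/mol for the reaction energy in electronic energy between the separate, relaxed molecules of the two sides at ωB97M-V/def2-TZVP//B3LYP-D3(BJ)/def2-SVP in the gas phase proved 6.2 kcal/mol too low.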